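I start at the reactant end, with two molecules and every bond as drawn. The reaction on my page is `CC[C:1]#[N+:3][CH2-:5].C[C:9]#[C:2]c1cccc(C#N)c1>>CC[C:1]1=[N:3][CH2:5][C:9](C)=[C:2]1c1cccc(C#N)c1`. As drawn, from left to right, this step is a 1,3-dipolar cycloaddition of a nitrile ylide to an alkyne.

I take the left partner, `CC[C:1]#[N+:3][CH2-:5]`. C1 carries an ethyl group and is triple-bonded to N3. N3 bears a formal positive charge. C5 is a methylene end on N3, and it bears a formal negative charge. So C1 and C5 are the two ends of this unit.

Now the right partner, `C[C:9]#[C:2]c1cccc(C#N)c1`. C9 carries a methyl group. C2 carries a benzene ring, and that ring has a cyano group on it. C9 and C2 are joined by a triple bond. The cyano group stands in the same place on both sides of the arrow.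

I look across the arrow at `CC[C:1]1=[N:3][CH2:5][C:9](C)=[C:2]1c1cccc(C#N)c1`. C1 is now bonded to C2. C5 is now bonded to C9. Two bonds form, C1-C2 and C5-C9, and none is drawn as breaking. I walk round the new ring: C1, N3, C5, C9, C2, and back to C1. The product has a ring of five atoms. As drawn, C1 is double-bonded to N3, and C9 is double-bonded to C2. N3 and C5 carry no formal charge in the ring. The ethyl group stays on C1, the methyl group stays on C9, and the benzene ring stays on C2.

I fix my terms now. Here the level is B3LYP-D3(BJ)/def2-SVP in the gas phase, energies are told in electronic energy and a barrier is measured from the complex of the two partners, save where something else is named. The bond orders are of Wiberg's kind, in the IAO basis.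

How high is the barrier? The calculation finds an 11.6 kcal/mol barrier at B3LYP-D3(BJ)/def2-SVP in the gas phase, in electronic energy, above the complex of the two partners. Right beside it stands a 13.1 kcal/mol barrier at ωB97M-V/def2-TZVP//B3LYP-D3(BJ)/def2-SVP in the gas phase, in electronic energy, above the complex of the two partners.

Where does the transition state lie on the way? The transition state comes at 27% of the stretch of the path in which the bonds change. Judged by how far the bond changes have come at the transition state, 18% on average (under 40% early, over 60% late), the transition state is early; the per cent of the stretch says where it lies on the way, which is another measure. The path runs in one stage.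

I keep my eye on the atoms C1 and C2, and on C5 and C9. Once 50% of the stretch of the path in which the bonds change lies behind, the electronic energy at B3LYP-D3(BJ)/def2-SVP in the gas phase has come to 3.1 kcal/mol above the complex of the two partners; C1-C2 measures 2.27 Å (bond order 0.41), C5-C9 measures 2.10 Å (0.56).

Same atoms again, C1 with C2, and C5 with C9. Once 98% of that stretch lies behind, the energy has come to -59.2 kcal/mol; C1-C2 measures 1.67 Å (bond order 0.95), C5-C9 measures 1.53 Å (0.99).

From the point at 98% of that stretch the energy has 24.4 kcal/mol yet to fall to the minimum at the product end of the path. The step as a whole carries a -83.6 kcal/mol reaction energy at B3LYP-D3(BJ)/def2-SVP in the gas phase, in electronic energy, between the minima at the two ends of the path.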